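`F[C:9]1=[C:5](c2ccccc2)[O:1][C:10](=[O:2])[C:4]1=[O:7]`

Note to self on this pair: one change only, the group on C9. The fluoro member `[O:2]=[C:10]1[O:1][C:5](c2ccccc2)=[C:9](F)[C:4]1=[O:7]` has a fluorine there, and the ethoxycarbonyl member `CCOC(=O)[C:9]1=[C:5](c2ccccc2)[O:1][C:10](=[O:2])[C:4]1=[O:7]` has an ester group there. Everything else is shared: phenyl on C5, ring oxygen O1 between C5 and C10, carbonyl oxygen O2 on C10, carbonyl oxygen O7 on C4.

The step in both: O1-C10 breaks, C10-C4 breaks, C10 leaves with O2 as carbon monoxide, and the ring opens to `[O:7]=[C:4]=[C:9](F)[C:5](=[O:1])c1ccccc1` or `CCOC(=O)[C:9](=[C:4]=[O:7])[C:5](=[O:1])c1ccccc1`. In the same step C4-C9 and C5-O1 rise to double bonds, C10-O2 rises to a triple bond and C9-C5 drops to a single bond.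

Where does the group sit? C9 forms and breaks no bond as drawn. Its ring neighbours are C4 and C5, and C4 loses its bond to C10, so the group stands next to a reacting atom. O1-C10 lies across the ring, with C5 between it and C9.

Open questions: how high is the barrier with each group, how long are the two breaking bonds at the transition state, what charges sit on O1, C10 and C4, and where does the step end?

What follows is electronic energy at ωB97M-V/def2-TZVP on geometries from B3LYP-D3(BJ)/def2-SVP in the gas phase wherever nothing else is named, with each barrier counted from the reactant at its lowest located minimum. The calculation finds that going from the ethoxycarbonyl member to the fluoro member raises the barrier in electronic energy above the reactant at its lowest located minimum at ωB97M-V/def2-TZVP//B3LYP-D3(BJ)/def2-SVP in the gas phase by 5.4 kcal/mol, from 28.3 kcal/mol to 33.7 kcal/mol. Beside it, the barrier in electronic energy above the reactant at its lowest located minimum at B3LYP-D3(BJ)/def2-SVP in the gas phase for the ethoxycarbonyl member, 31.2 kcal/mol, is lower than that for the fluoro member, 36.3 kcal/mol.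

Now the transition states, one bond at a time; the charges are IAO charges and the bond orders are of Wiberg's kind, in the IAO basis, at B3LYP-D3(BJ)/def2-SVP. C10-C4 hangs on the neighbour of C9, so that distance comes up straight away. C10-C4 at the transition state of the fluoro member, 2.25 Å, is longer than that bond at the transition state of the ethoxycarbonyl member, 2.09 Å. Then the other bond to C10. O1-C10 at the transition state of the fluoro member, 2.24 Å, is longer than that bond at the transition state of the ethoxycarbonyl member, 2.07 Å. How evenly do the two break? Taking the ethoxycarbonyl structure on its own, O1-C10 is further along than C10-C4 at the transition state of the ethoxycarbonyl member. And the position along the path: the transition state is late in both members.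

Charges next, on the atoms at the two breaking bonds. The charge on O1 at the transition state of the fluoro member, -0.43 e, is more negative than that at the transition state of the ethoxycarbonyl member, -0.39 e. At the atom that leaves, the charge on C10 at the transition state of the fluoro member, 0.23 e, is more negative than that at the transition state of the ethoxycarbonyl member, 0.27 e. On the neighbour of C9, the charge on C4 at the transition state of the ethoxycarbonyl member, 0.44 e, and that at the transition state of the fluoro member, 0.42 e, are about the same.

Where does the step end? The reaction energy in electronic energy between the separate, relaxed molecules of the two sides at ωB97M-V/def2-TZVP//B3LYP-D3(BJ)/def2-SVP in the gas phase for the fluoro member, 23.7 kcal/mol, is higher than that for the ethoxycarbonyl member, 12.2 kcal/mol.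

Does the barrier go along with the C10-C4 distance at the transition state?

In this pair the lower barrier in electronic energy above the reactant at its lowest located minimum at ωB97M-V/def2-TZVP//B3LYP-D3(BJ)/def2-SVP in the gas phase goes with the shorter C10-C4 distance at the transition state.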